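A: Here is what the forecaster saw: `COC/[C:8]([CH:9]=[O:7])=[C:1](\C)[CH3:3]>>COC/[C:8](=[CH:9]/[OH:7])[C:1](C)=[CH2:3]`. The forecaster pictured H3 shared between C3 and O7 on the way from a conjugated enal to a conjugated dienol.

B: Read the structures for me.

A: C3 is a methyl carbon on C1, and C1 bears a second methyl group. C1 is double-bonded to C8. C8 carries the methoxymethyl group and C9, the aldehyde carbon that holds O7. H3-C3 breaks and H3-O7 forms. As drawn, C3-C1 rises to a double bond, C8-C9 rises to a double bond, C1-C8 drops to a single bond and C9-O7 drops to a single bond.

As drawn, from left to right, this step is a [1,5] sigmatropic shift of hydrogen from a methyl group, cis to the carbonyl group, to the oxygen of an enone or enal, giving a dienol.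

B: How did the forecaster approach the barrier?

A: The forecaster reasoned that the bond from C3 to H3 would be strong. It reasoned that this bond would have to be largely broken while H3-O7 would be only partly formed. It argued, mistakenly, that the conjugation along C8 and C1 would be interrupted at the saddle point; in a sigmatropic shift of this kind those atoms stay conjugated.

B: And the substituents? Did they enter its thinking?

A: The forecaster judged the methyl group on C1 and the methoxymethyl group on C8 to be mild donors. Those groups were thought to change the picture only slightly. The forecaster judged the ether oxygen too remote to bridge.

B: What shape did it give the saddle point?

A: The forecaster reasoned that the dienol would be less stable than the conjugated aldehyde, so the step should run uphill. Because of that climb, the forecaster expected the transition state to resemble the product. It expected H3-C3 to be stretched and H3-O7 to be already fairly short. The forecaster concluded that the hydrogen would have passed the midpoint and that the transition state would be late.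

B: Now the calculation. Which convention do the energies follow?

A: One convention serves for all of them: unless something else is named, barriers are counted from the minimum at the reactant end of the path and given in electronic energy, in the gas phase, at ωB97M-V/def2-TZVP//B3LYP-D3(BJ)/def2-SVP.

B: Take the continuum media before the height itself.

A: The barrier, counted from the reactant at its lowest located minimum, rises by 1.3 kcal/mol on the way from the gas phase into the SMD (solvation model based on density) continuum model of acetonitrile, at B3LYP-D3(BJ)/def2-SVP, in electronic energy. With the other continuum medium, the barrier, counted from the reactant at its lowest located minimum, moves by 0.7 kcal/mol on the way from the gas phase into the SMD (solvation model based on density) continuum model of toluene, at B3LYP-D3(BJ)/def2-SVP, in electronic energy: the two values count as about the same.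

B: And the height across the functionals?

A: The barrier in electronic energy above the minimum at the reactant end of the path in the gas phase, always with the saddle point and the minima on both sides as optimised at B3LYP-D3(BJ)/def2-SVP, comes to 25.3 kcal/mol at B3LYP-D3(BJ)/def2-SVP, 29.0 kcal/mol at B3LYP-D3(BJ)/6-31G(d), 27.9 kcal/mol at M06-2X/def2-TZVP, 24.4 kcal/mol at PBE0-D3(BJ)/def2-TZVP and 28.3 kcal/mol at ωB97M-V/def2-TZVP. The blind forecast of 38.0 kcal/mol for the barrier in electronic energy above the minimum at the reactant end of the path at ωB97M-V/def2-TZVP//B3LYP-D3(BJ)/def2-SVP in the gas phase came out 9.7 kcal/mol too high.

B: What separates the two ends of the path?

A: The calculation places a 7.0 kcal/mol reaction energy in electronic energy between the minima at the two ends of the path at ωB97M-V/def2-TZVP//B3LYP-D3(BJ)/def2-SVP in the gas phase.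

B: What marks the saddle point?

A: The optimised structure has a single imaginary frequency of 1740i cm-1. Of the stretching of the two forming and breaking bonds in the imaginary mode, H3-O7 makes up 54%.

B: How far has H3 moved from C3?

A: The path opens with an H3-C3 distance of 1.10 Å at the reactant end of the path, and then comes an H3-C3 distance of 1.39 Å at the transition state. The forecast of 1.40 Å for H3-C3 came out 0.01 Å too long, which counts as a hit.

B: And on the oxygen side?

A: There the calculation has an H3-O7 distance of 0.97 Å at the product end of the path, and then an H3-O7 distance of 1.25 Å at the transition state. The forecast of 1.25 Å for H3-O7 came out exactly right, which counts as a hit.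

B: How far have the bonds come in electronic terms?

A: A word on the scheme: charges are IAO charges and bond orders are Wiberg bond orders in the IAO basis, at B3LYP-D3(BJ)/def2-SVP. In the two bonds to the migrating hydrogen one finds H3-O7 with a bond order of 0.42 at the transition state and H3-C3 with a bond order of 0.44. The heavy atoms carry C3-C1 with a bond order of 1.38, C8-C9 with a bond order of 1.39 and C1-C8 with a bond order of 1.31. Beside them stands C9-O7 with a bond order of 1.43.

B: Does the migrating atom carry charge?

A: The path opens with a charge of 0.16 e on H3 at the reactant end of the path, and then comes a charge of 0.27 e on H3 at the transition state.

B: Put the progress of the two bonds in figures.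

A: H3-O7 has covered 51% of the way to its product bond order, and H3-C3 has covered 55% of the way to its product bond order. On average the two forming and breaking bonds stand at 53% of their change in bond order. At the transition state, H3-C3 and H3-O7 are about equally far along, and the path runs in one stage.

B: So what is the position of the saddle point?

A: The blind forecast that the transition state would be late does not hold: the transition state is central.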